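`CC(C)[C@:7]1(C(F)(F)F)[CH2:4][C:2](=O)[O:9]1`

Take the four bonds C4-C2, C7-O9, C4-C7 and O9-C2, and read what becomes of each in `CC(C)[C@:7]1(C(F)(F)F)[CH2:4][C:2](=O)[O:9]1>>CC(C)[C:7](C(F)(F)F)=[CH2:4].O=[C:2]=[O:9]`. As drawn, from left to right, this step is a loss of carbon dioxide from a beta-lactone ([2+2] cycloreversion to an alkene).

What are you looking at on the left? One neutral molecule, `CC(C)[C@:7]1(C(F)(F)F)[CH2:4][C:2](=O)[O:9]1`, built around a four-membered ring. Walk round that ring and you meet C7, then C4, then C2, then O9, and O9 is joined back to C7. Which of these atoms is the carbonyl carbon? C2: it carries a doubly bonded oxygen outside the ring, and its single bond to O9 makes the ring a cyclic ester. C4 is a plain methylene carbon with two hydrogens. And C7? It bears no hydrogen at all. Beside its ring bonds to C4 and O9, it carries an isopropyl group and a trifluoromethyl group. That gives C7 four different neighbours, and you can see that it is drawn as a stereocentre.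

Now, what has to happen in the ring? C4-C2 breaks, and C7-O9 breaks. Look at where these two bonds stand: they lie opposite each other in the ring, and the ring comes apart into two fragments of two ring atoms each. What about the other two ring bonds? C4-C7 rises to a double bond, and O9-C2 rises to a double bond.

What do you get on the right? Two molecules. In `[CH2:4]=[C:7](C(C)C)C(F)(F)F`, C7 keeps its two groups and has a new double bond to the methylene carbon C4. In `O=[C:2]=[O:9]`, C2 bears two doubly bonded oxygens, and O9 is one of them.

Both barriers are electronic energies in the gas phase, counted from the reactant at its lowest located minimum, on geometries from B3LYP-D3(BJ)/def2-SVP. At M06-2X/def2-TZVP this step's barrier is 45.3 kcal/mol, at ωB97M-V/def2-TZVP 44.4 kcal/mol: a move by -0.9 kcal/mol. Of its class 166 steps are computed alike: for them that move has a median of -0.6 kcal/mol, and eight of ten lie between -1.2 kcal/mol and 0.0 kcal/mol: this step lies inside that span. In eight of ten or more of these steps the class's median, added to the barrier at M06-2X/def2-TZVP, gave the barrier at ωB97M-V/def2-TZVP to within 0.6 kcal/mol: on a next step of the class computed alike allow for that much. For this step the sum is 44.7 kcal/mol and the barrier at ωB97M-V/def2-TZVP 44.4 kcal/mol: 0.3 kcal/mol apart, within the allowance.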